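As drawn, `N/[C:6]([C-:7]=[NH2+:1])=[N:4]\O` carries a formal negative charge on C7 and a formal positive charge on N1, its double-bonded neighbour. C7 is also joined to C6, which bears an amino group and is double-bonded to N4; N4 in turn holds a hydroxyl group. The other molecule, `[CH4:8]`, is methane, with C8 labelled; one of its hydrogens is called H8 here.

Which bonds must change to reach `N/[C:6](=[C:7](\[NH2:1])[CH3:8])[NH:4]O`? C8-H8 breaks. C8-C7 forms, and N4-H8 forms. In the drawing C7-N1 drops to a single bond, C6-C7 rises to a double bond, and N4-C6 drops to a single bond, so both formal charges are gone in the product.

What shape does the saddle point take? Five of the six named atoms form a ring there: H8, C8, C7, C6 and N4. N1 stands outside this ring, and with it the changing bond C7-N1.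

Where does the geometry come from? The saddle point and the minima on both sides were optimised at B3LYP-D3(BJ)/def2-SVP in the gas phase; each further level is a single point on those geometries. For the energies one convention applies: barriers are counted from the separated molecules; unless something else is named they are given in electronic energy, in the gas phase, at B3LYP-D3(BJ)/def2-SVP.

How high is the barrier at the geometry's own level, and what do the other two levels give? In the calculation, on the geometries optimised at B3LYP-D3(BJ)/def2-SVP, the saddle point's and those of the minima on both sides, the barrier in electronic energy above the separated molecules in the gas phase comes to 49.1 kcal/mol at B3LYP-D3(BJ)/def2-SVP, 52.9 kcal/mol at B3LYP/def2-SVP and 55.1 kcal/mol at M06-2X/def2-TZVP.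

What does the dispersion term contribute? Here, at B3LYP-D3(BJ)/def2-SVP, in electronic energy, the D3(BJ) dispersion term lowers the barrier, counted from the separated molecules, by 3.9 kcal/mol.

How large is the shift against the geometry's own level for the remaining level? For this saddle point, in electronic energy in the gas phase, the change from B3LYP-D3(BJ)/def2-SVP to M06-2X/def2-TZVP//B3LYP-D3(BJ)/def2-SVP raises the barrier, counted from the separated molecules, by 6.0 kcal/mol.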